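Take the step `c1cc2c(cc1[C:7](COc1nnc[nH:2]1)=[O:1])OCCO2.[IrH+:8]<-1<-2<-3<-4<-5([O:5]CC[NH:3]1C)<-[c]1(C)[c]2(C)[c]3(C)[c]4(C)[c-]51C>>c1cc2c(cc1[C@@H:7](COc1nnc[nH:2]1)[OH:1])OCCO2.[Ir+:8]<-1<-2<-3<-45(<-[c]6([c]1([c-]4([c]3(C)[c]26C)C)C)C)[N:3](CC[O:5]5)C`. At the far end of the ketone lies a triazole ring, five-membered, with H2 on one of its three nitrogens. An ether oxygen joins that ring to a methylene group, and the methylene is bonded to the carbonyl carbon C7, which carries O1. C7 is also bonded to a benzene ring, fused to a six-membered ring that holds two oxygens. The other molecule is built around the metal. In the starting complex Ir8 holds pentamethylcyclopentadienyl and an amino alkoxide. The hydride H8 is bonded to Ir8, a two-carbon chain links O5 to N3, and N3 carries H3 and a methyl group. The change drawn is a transfer of two hydrogens, one from iridium and one from nitrogen, to a carbonyl group. The charges drawn on the metal and on its ring cancel, and the complex is neutral. The source of both geometries and energies is OrbMol v2, a neural network potential. The two drawn molecules lie together as a single complex at the start and at the end. In the drawing C7-H8 and O1-H3 form, and Ir8-H8 and N3-H3 break.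

The forecaster had the drawing, the kind of step, the method and a note on the starting form, and no number. The forecaster took this for a bifunctional outer-sphere delivery, with the hydride passing to C7 and the amine proton to O1 through a six-membered arrangement, while the ketone stayed off the metal. In its view the electron-rich ring and the anionic alkoxide made H8 strongly hydridic, and the oxygen-bearing methylene activated the carbonyl, though the electron-rich aryl ring partly offset this. It reasoned that a hydrogen bond from H3 to O1 would pre-organise the pair, and that a concerted path with the hydride leading the proton would keep the barrier low, even with some conjugation between carbonyl and aryl ring lost. The product metal fragment was formally unsaturated, but it counted on lone-pair donation from the amido N3 and the alkoxide O5 to repay much of that cost. With a hydrogen bond from the new alcohol and the gain of new carbon-hydrogen and oxygen-hydrogen bonds, it looked for a step running slightly downhill. At the saddle point it pictured hydride transfer well advanced but unfinished, with Ir8-H8 stretched only a little.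

OrbMol v2 aims to copy ωB97M-V/def2-TZVPD; a small network taught at this level on like steps corrected the electronic energies. What, then, does the step cost? Barriers are counted from the first minimum, in gas-phase electronic energy. The computation shows a barrier of 16.2 kcal/mol. The start is one located arrangement of the partners, in one conformer, which need not be the lowest. Counted from the start, the final form is 4.2 kcal/mol higher, which leaves 12.0 kcal/mol for the reverse step. The guess of 9.0 kcal/mol for the barrier turned out 7.2 kcal/mol too low. The forecast of -3.0 kcal/mol for the end minus the start turned out 7.2 kcal/mol too low. Electronic energies hold no zero-point energy, while a hydrogen moves in this step.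

Turn now to the geometry, beginning at the metal. In the first minimum Ir8-H8 is 1.58 Å, at the saddle point 1.91 Å. The guess for Ir8-H8 at the saddle, 1.71 Å, was 0.20 Å too short. At the transition state C7-H8 is 1.21 Å, in the second minimum 1.10 Å. For C7-H8 at the transition state the forecast was 1.60 Å, 0.39 Å too long. How far has the transfer gone? At the transition state the hydride lies nearer to carbon than to the metal but still bridges both, and the proton is on the move. N3-H3 is 1.02 Å in the first minimum and 1.19 Å at the transition state. In the second minimum O1-H3 comes to 0.98 Å. No length is given for O1-H3 at the saddle point, where the method is less certain. O1-C7 passes from 1.22 Å through 1.33 Å in the transition state to 1.41 Å. At the saddle point the angle Ir8-H8-C7 comes to 152°, and the angle N3-H3-O1 is 170° at the saddle. At the saddle point Ir8-N3 stands at 2.10 Å; it is 2.16 Å in the first minimum and 1.96 Å in the second minimum. At the transition state Ir8-O5 stands at 2.05 Å; it is 2.10 Å in the first minimum and 2.00 Å in the second minimum. Last comes the triazole end of the ketone. H2···O5 is 1.6 Å in the first minimum, 1.7 Å in the transition structure and 1.8 Å in the second minimum. Just this one step of the cycle was calculated.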